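`C=[CH:8][C:2]#[C:7][NH2:1]>>C=[C:8]=[CH:2][C-:7]=[NH2+:1]` Here is an enyne with an amino group on the far alkyne carbon and a vinyl group on the near one. As drawn, the hydrogen on the inner vinyl carbon hops to the neighbouring alkyne carbon, which leaves an allene joined to a carbanion next to an iminium nitrogen: C2-H8 forms and C8-H8 breaks. Is it the alkyne carbon bonded to the amino group whose charge turns negative by the greatest amount on the way to the transition state?

The two ends of the path, as drawn, are `C=[CH:8][C:2]#[C:7][NH2:1]` and `C=[C:8]=[CH:2][C-:7]=[NH2+:1]`.

In e, and in the order reactant end of the path, transition state, product end, the named atoms bear these IAO charges, at B3LYP-D3(BJ)/def2-SVP: N1 -0.46, -0.37, -0.33; C7 0.04, -0.11, -0.16; C2 -0.12, -0.20, -0.20; H8 0.15, 0.23, 0.11; C8 -0.13, 0.04, 0.11. For the alkyne carbon that holds the amino nitrogen N1, the one drawn as the carbanion in the product, the calculation finds that among the named atoms C7 has become more negative by 0.15 e on the way to the transition state, more than any other. C8 is the inner vinyl carbon, the one that gives up H8 and is drawn as the central carbon of the allene in the product, and the largest shift toward positive charge among the named atoms on the way to the transition state is C8's: 0.17 e. Of the whole shift in charge on the named atoms the larger part lies before the transition state.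

Bond by bond, the Wiberg order (IAO basis, at B3LYP-D3(BJ)/def2-SVP) at the reactant end of the path, the transition state, the product end: C2-H8 0.00, 0.47, 0.90; C8-H8 0.92, 0.39, 0.00; N1-C7 1.22, 1.46, 1.61; C7-C2 2.58, 1.62, 1.13; C8-C2 1.16, 1.55, 1.82. H8 sits between two neighbouring carbons at the transition state, a ring of three atoms with C8 and C2. Over the bonds that form or break (C2-H8 and C8-H8), and not over those that only change their order, the synchronicity at the transition state comes to 0.95; at 1 all of them would have gone through the same share of their change in bond order. Reactant end of the path, transition state, product end: in that order, the sum of the Wiberg orders of the changing bonds that end at one atom: C7 (N1-C7 and C7-C2): 3.80, 3.08, 2.74, the transition state's neither the lowest nor the highest of the three by as much as 0.10; C8 (C8-H8 and C8-C2): 2.08, 1.94, 1.82, the transition state's neither the lowest nor the highest of the three by as much as 0.10.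

For this hop of H8 from the vinyl carbon to the alkyne carbon the computed result is a barrier of 69.5 kcal/mol in electronic energy above the minimum at the reactant end of the path at ωB97M-V/def2-TZVP//B3LYP-D3(BJ)/def2-SVP in the gas phase.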